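`c1cc([C:6]2=[CH:7][C:4](=[O:2])[C:5](=[O:10])[O:3]2)ccn1`

Two bonds have to be broken, O3-C5 and C5-C4, and no bond has to be made between atoms that were apart: `c1cc([C:6]2=[CH:7][C:4](=[O:2])[C:5](=[O:10])[O:3]2)ccn1>>c1cc([C:6]([CH:7]=[C:4]=[O:2])=[O:3])ccn1.[C-:5]#[O+:10]`. The reactant `[O:2]=[C:4]1[CH:7]=[C:6](c2ccncc2)[O:3][C:5]1=[O:10]` is built on a five-membered ring of O3, C5, C4, C7 and C6. C6 carries the pyridine ring through the carbon para to the nitrogen, and C7 carries the one hydrogen of the five-membered ring. C4 and C5 are neighbouring carbonyl carbons, bearing O2 and O10. O3 is the ring oxygen, bonded to C6 and C5, so C5 with O10 and O3 forms a cyclic ester. C5 is tied to the ring by exactly two bonds, and these are the two that break. Both broken bonds end at C5, so this atom leaves with O10 and nothing else. That fragment is the second product, carbon monoxide, `[C-:5]#[O+:10]`, drawn with a negative formal charge on C5 and a positive one on O10, and C5-O10 rises to a triple bond. What remains is the open chain `[O:2]=[C:4]=[CH:7][C:6](=[O:3])c1ccncc1`, a ketene that runs from the pyridine ring through C6, C7 and C4 to O2. O3 keeps C6 as its one partner, and O3-C6 rises to a double bond, so C6 becomes a ketone carbon. C7-C6 drops to a single bond. C4 has lost C5, and C4-C7 rises to a double bond. C4 then stands doubly bonded to C7 and to O2, the two adjacent double bonds of a ketene. The hydrogen stays on C7, and the pyridine ring stays on C6. Every heavy atom of the reactant reappears in one of the two products: C5 and O10 in the diatomic one, all others in the ketene. One cyclic molecule thus gives two open ones. How high is the saddle point that connects the ring to these two products? No structure was relaxed in a solvent: each number there rests on single points at the gas-phase geometries and is set against the gas phase; energies are electronic, at B3LYP-D3(BJ)/def2-SVP, the barrier counted from the minimum at the reactant end of the path; 0.5 kcal/mol or less counts as about the same. The calculation finds a barrier of 27.6 kcal/mol in the gas phase. The conductor-like model raises the barrier by 3.2 kcal/mol in acetonitrile and raises it by 1.8 kcal/mol in toluene. SMD raises the barrier by 4.5 kcal/mol in acetonitrile and raises it by 2.9 kcal/mol in toluene. The two continuum models part most for acetonitrile: SMD gives a barrier 1.3 kcal/mol higher than the conductor-like model. By charge is meant the IAO charge. The labelled atoms are the ring atoms O3, C4, C5, C6 and C7 of the reactant with the carbonyl oxygens O2 and O10, and at them O3-C5 and C5-C4 break, O3-C6, C4-C7 and C5-O10 gain bond order, and C7-C6 drops to a single bond. The labelled atoms bear about as much charge, whatever its sign, at the transition state as at the reactant end of the path. Take 100 steps computed alike whose labelled atoms bear about as much charge, signs aside, at the transition state: acetonitrile in the conductor-like model lowers the barrier in 47 of them, leaves it about the same in 35 and raises it in 18; this step is among the 18 with the higher barrier; in SMD acetonitrile raises this step's barrier.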